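`O=[C:4]=[CH:7]Cl.Fc1cc(F)cc([CH:3]=[O:9])c1`

Chlorine sits on C7 of `O=C=CCl`, and a difluorophenyl ring sits on C3 of `[O:9]=[CH:3]c1cc(F)cc(F)c1`, its two fluorines meta to C3. The step as drawn is `O=[C:4]=[CH:7]Cl.Fc1cc(F)cc([CH:3]=[O:9])c1>>O=[C:4]1[C@H:7](Cl)[C@@H:3](c2cc(F)cc(F)c2)[O:9]1`. As drawn, from left to right, this step is a [2+2] cycloaddition of a ketene with a carbonyl compound to a beta-lactone.

The left side holds two separate molecules. In the ketene, C4 is the middle carbon and carries a double bond to C7, the end carbon. In the aldehyde, C3 is the carbonyl carbon and O9 is its oxygen, the two joined by a double bond. The right side holds one molecule, the beta-lactone `O=[C:4]1[O:9][C@H:3](c2cc(F)cc(F)c2)[C@H:7]1Cl`, whose ring has four members, one of them oxygen. Each partner puts two neighbouring atoms into that ring: C4 and C7 from the ketene, C3 and O9 from the aldehyde. Two bonds are new on the product side. C7-C3 forms, linking the end carbon of the ketene to the aldehyde carbon. C4-O9 forms, linking the middle carbon of the ketene to the aldehyde oxygen. No bond is lost outright: C7-C4 drops to a single bond, and C3-O9 drops to a single bond. C7 and C3 each become a stereocentre, and the drawing gives a definite configuration at both.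

The geometries, the harmonic frequencies and the energies all come from one level, B3LYP-D3(BJ)/def2-SVP in the gas phase; the class is one in which two molecules become one; both reaction energies are taken between the separate, relaxed molecules of the two sides, the reactant side's energy being taken off the product side's; each species counts as an ideal gas at 1 atm, 298.15 K. In electronic energy the reaction energy is -33.4 kcal/mol, in free energy -16.6 kcal/mol: this step's correction comes to +16.8 kcal/mol. Two molecules end as one, so free motion has turned into vibration: the entropy term alone comes to +13.5 kcal/mol; beside the entropy term stands +3.3 kcal/mol of zero-point energy and thermal enthalpy. Whatever the class, over 22,021 computed steps in which two molecules become one, the largest with 28 non-hydrogen atoms, around a median of +18.1 kcal/mol, four in five of the corrections lie from +16.1 kcal/mol to +19.7 kcal/mol; without a class to go by, the estimate is the electronic reaction energy plus 18.1 kcal/mol, give or take 2.0 kcal/mol. The margin is too narrow for some kinds of joining, though, whose correction is only about 15 kcal/mol. The 383 steps counted for this class have their median correction at +18.2 kcal/mol, and four in five of the corrections lie between +17.1 kcal/mol and +19.0 kcal/mol; the step told here stands under that range. With the class known, add 18.2 kcal/mol to a further step's electronic reaction energy to get the one in free energy, with a margin of 1.1 kcal/mol, as far as that range reaches from the median; it is the correction's spread that the margin measures: how accurate the reaction energy is at this level is another matter. On this step the coarser rule gives -15.3 kcal/mol against -16.6 kcal/mol computed: 1.3 kcal/mol apart, inside the coarser rule's margin of 2.0 kcal/mol. Worked with the class's median, -33.4 kcal/mol plus 18.2 kcal/mol comes to -15.2 kcal/mol, 1.4 kcal/mol from the computed -16.6 kcal/mol, outside the class's margin of 1.1 kcal/mol; the nearer estimate is the coarser one.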